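`CC(=O)[CH:8]=[N+:3]=[N-:2].CO/[CH:5]=[CH:9]/C`

What has to be made here, and what has to give way? Two bonds form: C8-C9 forms, and N2-C5 forms. The partners are `CC(=O)[CH:8]=[N+:3]=[N-:2]` and `CO/[CH:5]=[CH:9]/C`, and the whole change is written as `CC(=O)[CH:8]=[N+:3]=[N-:2].CO/[CH:5]=[CH:9]/C>>CO[C@H:5]1[N:2]=[N:3][C@H:8](C(C)=O)[C@@H:9]1C`. In the drawn reactants C8 is the carbon that bears the acetyl group and N2 is the terminal nitrogen, carrying the formal negative charge, with N3 between them. In the other partner C5 bears the methoxy group and C9 the methyl group. As the new bonds close, C8-N3 drops to a single bond and C9-C5 drops to a single bond. The product `CO[C@H]1N=N[C@H](C(C)=O)[C@@H]1C` is a ring of five atoms as drawn, with the nitrogen-nitrogen double bond inside it.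

The drawing leaves several things open. Where on the path does the transition state lie? How high is it? Do the bonds change in one go or in separate episodes? And how do C8-C9 and N2-C5 stand at the saddle point?

Nothing can be weighed until the yardsticks are fixed. For the bonds, bond orders are Wiberg bond orders in the IAO basis and charges are IAO charges. For the energies, energies are given in electronic energy at B3LYP-D3(BJ)/def2-SVP in the gas phase, unless something else is named, and a barrier is counted from the complex of the two partners.

Begin at the reactant end and look at the two gaps that have to close, C8 to C9 and N2 to C5. The calculation finds that at 4% of the stretch of the path in which the bonds change the electronic energy at B3LYP-D3(BJ)/def2-SVP in the gas phase is 13.9 kcal/mol above the complex of the two partners, with C8-C9 at 2.58 Å (bond order 0.06), N2-C5 at 2.57 Å (0.06).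

A sceptic next asks where the top is. On the computed path, the transition state lies at 38% of the stretch of the path in which the bonds change. What do the gaps and the energy look like there? In the optimised structure, where the reacting atoms form a ring of five atoms and the acetyl carbonyl group is s-trans to the C8-N3 bond, at 38% of the stretch of the path in which the bonds change the electronic energy at B3LYP-D3(BJ)/def2-SVP in the gas phase is 24.3 kcal/mol above the complex of the two partners, with C8-C9 at 2.19 Å (bond order 0.37), N2-C5 at 2.26 Å (0.32). As a verdict on position, judged by how far the bond changes have come, the transition state is early.

How do the two new bonds compare at that point? According to the bond orders, at the transition state, C8-C9 and N2-C5 are about equally far along. Where does each reach its midpoint? C8-C9 is half changed at 46% of the stretch of the path in which the bonds change, and N2-C5 is half changed at 51% of that stretch. As for episodes, along the path the bonds change in one stage.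

How much trust does the height deserve? The path's own top amounts to a 24.3 kcal/mol barrier in electronic energy above the complex of the two partners at B3LYP-D3(BJ)/def2-SVP in the gas phase. A second treatment on the same geometry yields a 26.8 kcal/mol barrier in electronic energy above the complex of the two partners at ωB97M-V/def2-TZVP//B3LYP-D3(BJ)/def2-SVP in the gas phase.

What remains is the product end, where the thing to inspect is the same pair of contacts, now ring bonds. There, at 97% of the stretch of the path in which the bonds change the electronic energy at B3LYP-D3(BJ)/def2-SVP in the gas phase is 9.9 kcal/mol below the complex of the two partners, with C8-C9 at 1.59 Å (bond order 0.94), N2-C5 at 1.68 Å (0.84).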